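`CC(C)C/[CH:5]=[CH:2]/[CH2:7][B:3](C)C`

Start with what sits at the reacting atoms as drawn: a boron atom, B3, carries two methyl groups and is bonded to the methylene carbon C7, and C7 is joined to C2, one end of a carbon-carbon double bond whose other end, C5, carries an isobutyl group: `CC(C)C/[CH:5]=[CH:2]/[CH2:7][B:3](C)C>>CC(C)C[C@@H:5]([B:3](C)C)[CH:2]=[CH2:7]`.

As drawn, from left to right, this step is a 1,3-borotropic shift of an allylboron compound.

The starting molecule, `C[B:3](C)[CH2:7]/[CH:2]=[CH:5]/CC(C)C`, is an open chain with no ring anywhere and no formal charge on any atom. Boron has three carbon neighbours: the two methyl carbons and C7. C7 bears two hydrogens besides its bonds to B3 and C2. C2 bears one hydrogen and stands in the double bond to C5. C5 bears one hydrogen and the isobutyl group, whose methylene carbon is bonded directly to C5. The double bond between C2 and C5 is drawn trans, with C7 and the isobutyl group on opposite sides. No stereocentre is drawn in this molecule.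

The reacting atoms are B3, C7, C2 and C5. One bond forms and one breaks, and two carbon-carbon bonds change their order. B3-C5 forms. B3-C7 breaks in the same step. C7-C2 rises to a double bond, and C2-C5 drops to a single bond. The two methyl groups on boron and the isobutyl group keep all their bonds.

New in the product, `[CH2:7]=[CH:2][C@@H:5](CC(C)C)[B:3](C)C`, is a vinyl group made of C2 and C7, with C7 as its methylene end, and a stereocentre at C5, which now bears hydrogen, the isobutyl group, boron and that vinyl group, drawn as one configuration. The step makes no ring, and the product is an isomer of the starting molecule.

In this class one molecule passes through the saddle point; level, geometries and harmonic frequencies: B3LYP-D3(BJ)/def2-SVP; an ideal gas, 298.15 K, 1 atm; barriers count from the reactant at its lowest located minimum. Added here are the changes in zero-point energy and thermal enthalpy and the entropy term, which is minus the temperature times the change in entropy. The barrier goes from 15.2 kcal/mol in electronic energy to 19.2 kcal/mol in free energy: by +4.0 kcal/mol. By itself the entropy term is +3.7 kcal/mol: on one molecule's way to the saddle point, translation and nearly all rotation stay as they were. 131 reactions counted for the class: a median correction of +2.8 kcal/mol, four in five between +1.4 kcal/mol and +4.1 kcal/mol; here it lies inside that range. What to try on a further reaction of the class: add 2.8 kcal/mol, allow a margin of 1.4 kcal/mol; at least four cases in five stayed inside that. Here: 15.2 kcal/mol plus 2.8 kcal/mol makes 18.0 kcal/mol, against 19.2 kcal/mol computed: 1.2 kcal/mol apart, inside the margin.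

How often such an estimate holds was counted on some computed cases of the class; for further cases it may hold less often.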